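Let us put the reactant on the board, `[H]/[N:7]=[N:2]/[CH:6]=[O:3]`, and read it from left to right. N7 carries a hydrogen and is doubly bonded to N2. N2 is singly bonded to C6, the formyl carbon, which carries its own hydrogen and the carbonyl oxygen O3. So we have a chain of four heavy atoms, N7, N2, C6 and O3, with a double bond at each end of it. The product `[o:3]1[nH:7][n:2][cH:6]1` is a ring of four atoms in which the two chain ends are joined. One bond is new: N7-O3 forms. As drawn, N2-N7 drops to a single bond, C6-N2 rises to a double bond, and C6-O3 drops to a single bond. No bond is broken outright, and the hydrogens stay where they are.

What would one say from the drawing alone? The forecaster reasoned that the small ring with its weak nitrogen-oxygen bond should lie high above the conjugated open chain with its strong carbonyl group. It reasoned that the saddle point should therefore look like the closed ring, and that this would make the transition state late. The forecaster argued that only one bond forms and that the shuffling of the double bonds would go along with it, so the path should run in one stage. The forecaster expected the barrier to exceed the energy of the ring only slightly.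

Now we walk the path. A word on conventions as we begin: unless something else is named, an energy here is an electronic energy at B3LYP-D3(BJ)/def2-SVP in the gas phase, and a barrier is counted from the minimum at the reactant end of the path. For the electronic bookkeeping, the charges are IAO charges and the bond orders are of Wiberg's kind, in the IAO basis.

The thing to watch is the gap between the two chain ends, the nitrogen that bears the hydrogen and the carbonyl oxygen. Near the start, at 7% of the stretch of the path in which the bonds change the electronic energy at B3LYP-D3(BJ)/def2-SVP in the gas phase is 21.1 kcal/mol above the minimum at the reactant end of the path, with N7-O3 at 2.19 Å (bond order 0.09).

From there we keep our eyes on the same pair of atoms and ask where the energy tops out. In the calculation, at 58% of that stretch the energy is 56.1 kcal/mol, with N7-O3 at 1.90 Å (bond order 0.60). That point is the saddle, where the reacting atoms form a ring of four atoms, and the climb to it comes out as a barrier of 56.1 kcal/mol in electronic energy above the minimum at the reactant end of the path at B3LYP-D3(BJ)/def2-SVP in the gas phase. Re-evaluating the same geometries with the second functional yields a barrier of 57.8 kcal/mol in electronic energy above the minimum at the reactant end of the path at ωB97M-V/def2-TZVP//B3LYP-D3(BJ)/def2-SVP in the gas phase.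

On the height of the climb, the blind forecast of 62.0 kcal/mol for the barrier in electronic energy above the minimum at the reactant end of the path at B3LYP-D3(BJ)/def2-SVP in the gas phase came out 5.9 kcal/mol too high. Regarding where the saddle sits along the way, the blind forecast that the transition state would be late holds: judged by how far the bond changes have come, the transition state is late. The forecast that the path would run in one stage holds: along the path the bonds change in one stage.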